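`CO[C:5]1=[C:9](C(C)(C)C)[CH2:4][C:6](=O)[O:1][CH2:2]1`

On the drawn ring, C5 carries a methoxy group and its neighbour C9 carries a tert-butyl group, with a double bond between them. C2 is a methylene carbon joined to C5 and to the ring oxygen O1. C4 is a methylene carbon joined to C9 and to C6, the carbonyl carbon of the ester group. The reactant ring has six atoms, and the ester group is part of it. The step as drawn is `CO[C:5]1=[C:9](C(C)(C)C)[CH2:4][C:6](=O)[O:1][CH2:2]1>>CO[C:5]([C:9](C(C)(C)C)=[CH2:4])=[CH2:2].O=[C:6]=[O:1]`.

As drawn, from left to right, this step is a retro-hetero-Diels-Alder loss of carbon dioxide from a 3,6-dihydro-2-pyranone to a diene.

Reading across the arrow, C4-C6 and C2-O1 break, C4-C9, C5-C2 and O1-C6 each rise to a double bond, and C9-C5 drops to a single bond.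

How hard should that be? The forecaster reasoned that expelling carbon dioxide should be easier than expelling an alkene, since the fragment would be so strongly bonded. The forecaster expected the methoxy group on C5 to ease the stretching of C2-O1. It expected the products to lie below the reactant in energy, since the pi bonds of carbon dioxide and a conjugated diene would replace one carbon-oxygen and one carbon-carbon sigma bond. The forecaster thought a twist about the central single bond of the diene would cost some conjugation.

Before any figure, the level is ωB97M-V/def2-TZVP//B3LYP-D3(BJ)/def2-SVP in the gas phase and the energies are given in electronic energy, unless something else is named; a barrier is counted from the reactant at its lowest located minimum. For this saddle point the calculation finds a barrier in electronic energy above the reactant at its lowest located minimum at ωB97M-V/def2-TZVP//B3LYP-D3(BJ)/def2-SVP in the gas phase that comes to 42.8 kcal/mol. The blind forecast of 38.0 kcal/mol for the barrier in electronic energy above the reactant at its lowest located minimum at ωB97M-V/def2-TZVP//B3LYP-D3(BJ)/def2-SVP in the gas phase lies 4.8 kcal/mol under the calculated value.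

Now take that bare electronic figure through the other kinds of energy. The zero-point correction gives a barrier in electronic energy with zero-point energy above the reactant at its lowest located minimum at ωB97M-V/def2-TZVP//B3LYP-D3(BJ)/def2-SVP in the gas phase that comes to 40.9 kcal/mol. Enthalpy comes next, with a barrier in enthalpy above the reactant at its lowest located minimum at ωB97M-V/def2-TZVP//B3LYP-D3(BJ)/def2-SVP in the gas phase that comes to 40.8 kcal/mol. The next quantity is the gap between reactant and saddle point once thermal and entropy terms are included, and it is the figure that governs the rate. The harmonic treatment yields a barrier in free energy (harmonic, 1 atm) above the reactant at its lowest located minimum at ωB97M-V/def2-TZVP//B3LYP-D3(BJ)/def2-SVP in the gas phase that comes to 41.4 kcal/mol. The low-mode treatment yields a barrier in free energy (low modes after Grimme, 1 atm) above the reactant at its lowest located minimum at ωB97M-V/def2-TZVP//B3LYP-D3(BJ)/def2-SVP in the gas phase that comes to 41.2 kcal/mol. The standard state comes at the end of this list, with a barrier in free energy (harmonic, 1 M) above the reactant at its lowest located minimum at ωB97M-V/def2-TZVP//B3LYP-D3(BJ)/def2-SVP in the gas phase that comes to 41.4 kcal/mol and a barrier in free energy (low modes after Grimme, 1 M) above the reactant at its lowest located minimum at ωB97M-V/def2-TZVP//B3LYP-D3(BJ)/def2-SVP in the gas phase that comes to 41.2 kcal/mol.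

The starting point of the count is a choice as well. A second zero gives a barrier in electronic energy above the minimum at the reactant end of the path at ωB97M-V/def2-TZVP//B3LYP-D3(BJ)/def2-SVP in the gas phase that comes to 42.4 kcal/mol.

That leaves the question of where the step ends up. The path has a -6.4 kcal/mol reaction energy in electronic energy between the minima at the two ends of the path at ωB97M-V/def2-TZVP//B3LYP-D3(BJ)/def2-SVP in the gas phase. The geometry method alone has a -6.8 kcal/mol reaction energy in electronic energy between the minima at the two ends of the path at B3LYP-D3(BJ)/def2-SVP in the gas phase. The pulled-apart products show a -2.9 kcal/mol reaction energy in electronic energy between the separate, relaxed molecules of the two sides at ωB97M-V/def2-TZVP//B3LYP-D3(BJ)/def2-SVP in the gas phase. The blind forecast of -8.0 kcal/mol for the reaction energy in electronic energy between the separate, relaxed molecules of the two sides at ωB97M-V/def2-TZVP//B3LYP-D3(BJ)/def2-SVP in the gas phase lies 5.1 kcal/mol under the calculated value.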